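What do the reacting atoms carry in `CN(C)C(=O)[C:6]#[C:7][CH2:4][O:8][CH:9]=[CH2:2]>>CN(C)C(=O)[C:6]([CH2:2][CH:9]=[O:8])=[C:7]=[CH2:4]`? On the left, C6 and C7 are the two carbons of the alkyne. C6 bears the dimethylamide group through its carbonyl carbon, and C7 bears the methylene carbon C4. C4 is joined to the ether oxygen O8. O8 is joined to C9, a vinyl carbon with one hydrogen, and C9 is doubly bonded to C2, the methylene end of the vinyl group. Apart from the dimethylamide group on C6, the reacting atoms carry only hydrogen.

The step drawn here, read from left to right, is a propargyl Claisen-type [3,3]-sigmatropic rearrangement to an allene.

What stands on these atoms on the right? C6 keeps the dimethylamide group and now also bears the methylene carbon C2. C2 is joined to C9, an aldehyde carbon with one hydrogen, and O8 is the oxygen of that aldehyde. C6, C7 and C4 make up the allene: C7 is its central carbon, and C4 is its methylene end. The chain that ends in the aldehyde and the dimethylamide group therefore both sit on the same allene carbon, C6.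

Which bonds form and which break? One bond forms, C2-C6, and it joins the methylene end of the vinyl group to the alkyne carbon that bears the dimethylamide group. One bond breaks, O8-C4, and it is the link between the ether oxygen and the methylene carbon next to the alkyne.

What happens to the bonds between those two sites? C9-O8 rises to a double bond, and so does C4-C7. C2-C9 drops to a single bond. C7-C6 goes from the triple bond of the alkyne to a double bond of the allene. O8 thus starts as an ether oxygen between two carbons and ends as a carbonyl oxygen on C9 alone, while C4 keeps its two hydrogens and becomes a terminal allene carbon.

What shape do the reacting atoms take between the two ends? At the saddle point they form a ring of six atoms, running C2, C9, O8, C4, C7, C6 and back to C2. Both C2-C6 and O8-C4 belong to that ring.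

Counted from the minimum at the reactant end of the path, the energies are electronic, at B3LYP-D3(BJ)/def2-SVP in the gas phase; how far a bond has come is measured by the share made of its change in Wiberg bond order from end to end of the path. This step's barrier is 27.8 kcal/mol and its reaction energy -24.0 kcal/mol. The saddle point has C2-C6 at 2.21 Å (bond order 0.32) and O8-C4 at 1.82 Å (bond order 0.50). At the saddle point the two forming and breaking bonds have come 40% of their way on the mean; its class, 120 steps computed alike, has a median of 38%, with eight of ten from 32% to 41%: this step lies at the upper edge of that span, within a point of its end. Cut in two at their median reaction energy, -24.9 kcal/mol, these steps part so: the more downhill half has its saddle points at a median of 37%, the other half at 40%: in this class the bonds have come less far at the saddle points of the more downhill steps; this step is of the less downhill half. Beside two other classes computed alike, from the most downhill on, each with its median reaction energy and the median of how far the bonds have come at its saddle points: 233 steps of the kind a 1,3-dipolar cycloaddition of a diazo compound to an alkyne: -44.0 kcal/mol, 27%; this step's own class, 120 steps: -24.9 kcal/mol, 38%; 508 steps of the kind a [1,5]-sigmatropic hydrogen shift: -3.4 kcal/mol, 49%. Within 6 points of the median of this step's class: there lie eight of ten or more of its steps, and so much a next step of the class has to allow for; less far the more downhill that next step is.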